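Bonds to make and break on this step, straight from the drawing: `C[N:1]=[C:7]=Nc1ccc(Cl)cc1.C[C:2](=[O:6])[OH:5]>>C[NH:1]/[C:7](=N/c1ccc(Cl)cc1)[O:6][C:2](C)=[O:5]`. As drawn, from left to right, this step is an addition of a carboxylic acid to a carbodiimide over a ring of six, giving the O-acylisourea.

Two bonds are new on the product side, N1-H5 and C7-O6, and O5-H5 is gone. The left side holds two molecules. The carbodiimide `C[N:1]=[C:7]=Nc1ccc(Cl)cc1` is a chain of three heavy atoms, N1, C7 and another nitrogen, joined by two double bonds, with C7 in the middle. N1 carries a methyl group. The other nitrogen carries a para-chlorophenyl ring. The acid `C[C:2](=[O:6])[OH:5]` is acetic acid: C2 carries a methyl group, a double bond to O6 and a single bond to O5, and O5 carries H5.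

The right side holds one molecule, `C[NH:1]/[C:7](=N/c1ccc(Cl)cc1)[O:6][C:2](C)=[O:5]`. H5 passes from O5 to N1, and N1 now carries the former H5, the methyl group and C7. N1-C7 drops to a single bond. O6 now links C7 to an acetyl group, whose carbon is C2 and whose carbonyl oxygen is O5. O6-C2 drops to a single bond, and C2-O5 rises to a double bond. C7 has three neighbours in the product: N1, O6 and the nitrogen bearing the para-chlorophenyl ring, and the bond to that nitrogen is the one double bond at C7.

Each reaction energy is taken between the separate, relaxed molecules of the two sides; electronic energies in the gas phase are used throughout; the geometries come from B3LYP-D3(BJ)/def2-SVP and stay the same at both levels. From B3LYP/def2-SVP to B3LYP-D3(BJ)/def2-SVP this step's reaction energy goes from -16.0 kcal/mol to -21.4 kcal/mol: the reaction energy shifts by -5.4 kcal/mol. In this class, with 71 steps counted, the same change of level shifts the reaction energy by -5.4 kcal/mol in the median, by -6.2 kcal/mol to -4.8 kcal/mol in eight of ten; among those counted, this step lies inside that span. For a further step of this class, take 5.4 kcal/mol off its reaction energy at B3LYP/def2-SVP to estimate the one at B3LYP-D3(BJ)/def2-SVP, give or take 0.8 kcal/mol, that span's farthest reach from its median; what the margin covers is the shift's spread among the counted steps, not the error of either level. On this step -16.0 kcal/mol less 5.4 kcal/mol gives -21.4 kcal/mol, which is the value computed at B3LYP-D3(BJ)/def2-SVP to the tenth; without the median shift the two values lie 5.4 kcal/mol apart.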